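The question is what happens to the barrier of a nitrile sulfide adding to a terminal alkyne when the 3-pyridyl group beyond the alkyne's methylene is exchanged for the (methoxycarbonyl)methyl group.

The reaction as drawn for the 3-pyridyl member is `c1ccc([C:5]#[N+:1][S-:7])cc1.c1cncc(C[C:4]#[CH:8])c1>>c1ccc(-[c:5]2[n:1][s:7][cH:8][c:4]2Cc2cccnc2)cc1`. In the nitrile sulfide `c1ccc([C:5]#[N+:1][S-:7])cc1`, C5 bears a phenyl ring and is triply bonded to N1, which carries the positive formal charge, while S7 at the other end carries the negative one. The alkyne `c1cncc(C[C:4]#[CH:8])c1` has a hydrogen on C8 and a methylene on C4, and this methylene bears the 3-pyridyl ring. In the other member the alkyne is `COC(=O)CC[C:4]#[CH:8]`: C8 again has its hydrogen, and the methylene on C4 bears the (methoxycarbonyl)methyl group, a second methylene that ends in the ester group. The nitrile sulfide is identical in both members. Two bonds form, C5-C4 and S7-C8. A five-membered ring closes in each member. The varied group stands on neither C4 nor C8: it hangs from the methylene, which lies between it and C4.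

From the structures the forecaster reasoned that a saturated methylene spacer would insulate the triple bond from both groups. It reasoned that a weak inductive pull would remain, of much the same strength in both members. The forecaster concluded that the frontier-orbital energies of the two alkynes should be very close. The forecaster expected the two barriers to come out about the same, and it guessed a figure for the gap between them.

Unless something else is named, barriers are counted from the separated molecules and given in electronic energy, in the gas phase, at ωB97M-V/def2-TZVP//B3LYP-D3(BJ)/def2-SVP. On the two barriers, the blind forecast that the two barriers would come out about the same does not hold: the barrier in electronic energy above the separated molecules at ωB97M-V/def2-TZVP//B3LYP-D3(BJ)/def2-SVP in the gas phase for the 3-pyridyl member, 8.6 kcal/mol, is lower than that for the (methoxycarbonyl)methyl member, 11.5 kcal/mol. The blind forecast of 0.5 kcal/mol for the gap between the two barriers in electronic energy above the separated molecules at ωB97M-V/def2-TZVP//B3LYP-D3(BJ)/def2-SVP in the gas phase came out 2.4 kcal/mol too small. Read from the 3-pyridyl member, the barrier in electronic energy above the separated molecules at ωB97M-V/def2-TZVP//B3LYP-D3(BJ)/def2-SVP in the gas phase of the 3-pyridyl member lies 2.9 kcal/mol below that of the (methoxycarbonyl)methyl member.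

The next question is what each member's transition state looks like. The charges are IAO charges and the bond orders are of Wiberg's kind, in the IAO basis, at B3LYP-D3(BJ)/def2-SVP. The varied group hangs from the methylene on C4. The bond at that carbon is C5-C4, and the one at the other end of the alkyne is S7-C8. The atoms to watch on these two bonds are C5, C4, S7 and C8. Setting the members side by side, the two members are about the same in the share of its change in bond order that C5-C4 has made, the share of its change in bond order that S7-C8 has made, the charge on C5, the charge on S7, the charge on C4 and the charge on C8, all at the transition state. Within each member the two forming bonds can be set against each other: at the transition state of the 3-pyridyl member, S7-C8 and C5-C4 are about equally far along, and at the transition state of the (methoxycarbonyl)methyl member, S7-C8 and C5-C4 are about equally far along. Along the path, the transition state is early in both members.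

The step ends at the isothiazole ring, where C5 keeps its phenyl ring, C4 its methylene and C8 its hydrogen. For the energy of the whole step, the reaction energy in electronic energy between the separate, relaxed molecules of the two sides at ωB97M-V/def2-TZVP//B3LYP-D3(BJ)/def2-SVP in the gas phase for the (methoxycarbonyl)methyl member, -84.6 kcal/mol, and that for the 3-pyridyl member, -85.6 kcal/mol, are about the same. The optimised structures carry energies of their own as well. The barrier in electronic energy above the separated molecules at B3LYP-D3(BJ)/def2-SVP in the gas phase for the (methoxycarbonyl)methyl member, 7.3 kcal/mol, is higher than that for the 3-pyridyl member, 4.4 kcal/mol.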